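`CS(=O)(=O)[N:1]=[N+:6]=[N-:7].c1cncc([C:8]#[CH:2])c1`

Start with what hangs on the reacting atoms. In the azide, N1 carries a sulfonyl group with a methyl on its sulfur, and N7 is the bare end of the chain of three nitrogens. In the alkyne, C8 carries a pyridine ring and C2 carries a hydrogen. The step as drawn is `CS(=O)(=O)[N:1]=[N+:6]=[N-:7].c1cncc([C:8]#[CH:2])c1>>CS(=O)(=O)[n:1]1[n:6][n:7][cH:2][c:8]1-c1cccnc1`. Two bonds form: N1-C8 and N7-C2. The product has a five-membered ring with three nitrogens in a row, and the sulfonyl group and the pyridine ring stand on neighbouring ring atoms.

The step drawn here, read from left to right, is a 1,3-dipolar cycloaddition of an azide to an alkyne.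

How high is the barrier to this ring? And what happens to that figure when the kind of energy or the starting point of the count is changed?

Unless something else is named, barriers are counted from the separated molecules and given in electronic energy, in the gas phase, at ωB97M-V/def2-TZVP//B3LYP-D3(BJ)/def2-SVP. For this pair the calculation gives a 19.8 kcal/mol barrier above the separated molecules, in electronic energy at ωB97M-V/def2-TZVP//B3LYP-D3(BJ)/def2-SVP in the gas phase. The next kind of energy along the line brings a 20.3 kcal/mol barrier above the separated molecules, in electronic energy with zero-point energy at ωB97M-V/def2-TZVP//B3LYP-D3(BJ)/def2-SVP in the gas phase. Then comes a 20.1 kcal/mol barrier above the separated molecules, in enthalpy at ωB97M-V/def2-TZVP//B3LYP-D3(BJ)/def2-SVP in the gas phase.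

The free energy of activation is the free-energy difference between the saddle point and its starting point, the quantity that enters a rate constant. The harmonic treatment yields a 31.8 kcal/mol barrier above the separated molecules, in free energy (harmonic, 1 atm) at ωB97M-V/def2-TZVP//B3LYP-D3(BJ)/def2-SVP in the gas phase. The treatment of the low modes after Grimme yields a 33.5 kcal/mol barrier above the separated molecules, in free energy (low modes after Grimme, 1 atm) at ωB97M-V/def2-TZVP//B3LYP-D3(BJ)/def2-SVP in the gas phase. A change of standard state brings a 29.9 kcal/mol barrier above the separated molecules, in free energy (harmonic, 1 M) at ωB97M-V/def2-TZVP//B3LYP-D3(BJ)/def2-SVP in the gas phase. The same change, with the low modes after Grimme, brings a 31.6 kcal/mol barrier above the separated molecules, in free energy (low modes after Grimme, 1 M) at ωB97M-V/def2-TZVP//B3LYP-D3(BJ)/def2-SVP in the gas phase.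

Each of these figures starts from the two molecules apart. The partners can also sit together as a complex, and that complex is a starting point of its own. From there the same saddle point stands at a 26.1 kcal/mol barrier above the complex of the two partners, in electronic energy at ωB97M-V/def2-TZVP//B3LYP-D3(BJ)/def2-SVP in the gas phase. On the free-energy side, this starting point gives a 26.6 kcal/mol barrier above the complex of the two partners, in free energy (low modes after Grimme, 1 atm) at ωB97M-V/def2-TZVP//B3LYP-D3(BJ)/def2-SVP in the gas phase.

How far apart do the two starting points lie? Counted from the complex of the two partners the barrier in electronic energy at B3LYP-D3(BJ)/def2-SVP in the gas phase is 8.4 kcal/mol higher than counted from the separated molecules. The depth of the complex is no sharp number here: in a double-zeta basis close partners borrow each other's basis functions, and that lowers both the complex and the transition state by a few kcal/mol against the separated molecules.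

Where does the step lead? The path shows a -58.6 kcal/mol reaction energy between the minima at the two ends of the path, in electronic energy at B3LYP-D3(BJ)/def2-SVP in the gas phase. The step has a -57.3 kcal/mol reaction energy between the minima at the two ends of the path, in electronic energy at ωB97M-V/def2-TZVP//B3LYP-D3(BJ)/def2-SVP in the gas phase.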